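`CCC(=O)C(C)(C)[C:2]#[CH:3].C[S:4][OH:8]>>CCC(=O)C(C)(C)[C:2](=[CH2:3])[S@:4](C)=[O:8]`

`CC(C)(c1cccc(Cl)c1)[C:2]#[CH:3].C[S:4][OH:8]>>CC(C)(c1cccc(Cl)c1)[C:2](=[CH2:3])[S@@:4](C)=[O:8]`

Each of the two reactions drawn here, read from left to right, is a syn addition of a sulfenic acid to an alkyne over five centres, giving the vinyl sulfoxide.

What stays the same in both reactions is the partner and the reacting end of the alkyne. The partner is methanesulfenic acid: sulfur S4 carries a methyl group and O8, and O8 carries H8. The alkyne is a terminal one, with one hydrogen on C3, and C2 is bonded to a quaternary carbon that also holds two methyl groups.

The propanoyl member and the 3-chlorophenyl member make and break the same bonds. O8-H8 breaks, C3-H8 forms, C2-S4 forms, S4-O8 rises to a double bond, and C3-C2 drops to a double bond.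

The one thing changed is the fourth substituent on the quaternary carbon. In the propanoyl member it is a ketone group, joined through its carbonyl carbon and ending in an ethyl group. In the 3-chlorophenyl member it is a benzene ring, joined through one ring carbon, with a chlorine at the next position but one around the ring. This group stands on no reacting atom but on a neighbour of one: the quaternary carbon is the neighbour of C2, and the group lies one bond further off.

Each product is a vinyl sulfoxide. C3 is now a methylene end, and C2 holds S4 and the quaternary carbon. S4 keeps its methyl group and O8. The ketone group and the chlorinated ring come through as they were.

Both members' barriers are counted from the separated molecules; no lower barrier is named where the two lie within 1.0 kcal/mol; both media use one set of geometries, optimised in the gas phase; every barrier below is an electronic energy at B3LYP-D3(BJ)/def2-SVP.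

In the gas phase one finds a barrier of 4.8 kcal/mol for the propanoyl member and of 3.2 kcal/mol for the 3-chlorophenyl member, a gap of 1.6 kcal/mol with the 3-chlorophenyl member as the lower.

In a conductor-like polarizable continuum model of acetonitrile, the propanoyl member has a barrier of 8.3 kcal/mol and the 3-chlorophenyl member one of 6.5 kcal/mol; the 3-chlorophenyl member's is the lower by 1.8 kcal/mol.

The change from the gas phase to the conductor-like model of acetonitrile moves the propanoyl member's barrier by +3.5 kcal/mol and the 3-chlorophenyl member's by +3.3 kcal/mol; the gap between the two, counted as the 3-chlorophenyl member's barrier less the propanoyl member's, changes from -1.6 kcal/mol to -1.8 kcal/mol, by 0.2 kcal/mol.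

Among 274 counted pairs that 197 reactions of the class form, the sizes of the moves have these medians: 3.0 kcal/mol for a barrier, 0.3 kcal/mol for a gap; for eight of ten gaps the move is 0.8 kcal/mol or less; of the 119 pairs whose gap is called in the gas phase, the order in the conductor-like model of acetonitrile is the same in 99, the reverse in none and too close to call in 20; this pair is among those counted.

With a further pair of the class in view, take the gap in the gas phase as the estimate of the gap in the conductor-like model of acetonitrile, usually to within 0.8 kcal/mol; a barrier by itself moves by 3.0 kcal/mol in the median, at least twice as far as a gap (0.3 kcal/mol); what is counted is what the change of medium does to a pair's gap, not the error of the continuum model.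

With 0.2 kcal/mol, the move of this pair's gap lies within the allowance of 0.8 kcal/mol; the order of the two holds, with the 3-chlorophenyl member the lower in the gas phase as in the conductor-like model of acetonitrile.

How often such an estimate holds was counted on some computed cases of the class; for further cases it may hold less often.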